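`C=C/C=C/[c:7]1o[cH:4][cH:5][cH:9]1.C=C[CH:2]=[O:8]`

Six atoms make up the ring in which the bonds change: C7, C9, C5 and C4 of a furan, and O8 and C2 of acrolein. The furan is `C=C/C=C/[c:7]1o[cH:4][cH:5][cH:9]1`, a five-membered ring of one oxygen and four carbons. C7 and C4 are the two ring carbons bonded to that oxygen. C9 and C5 lie between them, with C9 bonded to C7 and C5 bonded to C4. C7 carries the side chain, a butadienyl group of four carbons and two double bonds, joined to the ring through one end. C4, C5 and C9 each carry a hydrogen. The partner is acrolein, `C=C[CH:2]=[O:8]`. C2 is its carbonyl carbon and O8 its carbonyl oxygen, and C2 also carries a hydrogen and a vinyl group.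

The substituted furan carbon meets the carbonyl carbon as C7-C2 forms, and the other furan carbon beside the ring oxygen meets the carbonyl oxygen as C4-O8 forms. C2-O8 drops to a single bond, C7-C9 and C5-C4 each drop to a single bond, and C9-C5 rises to a double bond. The approach is endo.

The product is the bridged bicycle `C=C/C=C/[C@:7]12O[C@H:4]([CH:5]=[CH:9]1)[O:8][C@@H:2]2C=C`. Its six-membered ring runs through C7, C2, O8, C4, C5 and C9, and the old furan oxygen spans that ring as a one-atom bridge between C7 and C4. C4 now carries two oxygens and its hydrogen. The butadienyl group stays on C7 with both its double bonds, and the vinyl group stays on C2, so the two groups end up on neighbouring ring carbons. C7, C4 and C2 are drawn as stereocentres.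

33 reactions that we have computed ourselves make up a card of this reaction's class: each, as drawn, a hetero-Diels-Alder reaction of a diene with a heterodienophile, each with a path that joins its two ends; all of them are computed here along the path that takes the endo approach, and pair butadiene or a molecule containing a 1-substituted open-chain diene with an aliphatic aldehyde, though in this reaction the furan ring, not the open chain, acts as the diene. The level is ωB97M-V/def2-TZVP//B3LYP-D3(BJ)/def2-SVP in the gas phase, the energies are electronic, and a barrier counts from the separated molecules. From 22.6 kcal/mol to 29.4 kcal/mol run the middle eight tenths of the card's barriers; the median of all is 26.2 kcal/mol. The card's test on itself: each member is left out in turn and given the median of the others; the mean absolute error is 2.4 kcal/mol, and 55% of the estimates lie within two kcal/mol. The card's estimate for this reaction, made without it, comes to 26.1 kcal/mol. Its calculated barrier is 27.5 kcal/mol. Against the card's middle eight tenths this barrier lies inside the span. At 1.4 kcal/mol too low, the estimate's miss is smaller than the card's mean error of 2.4 kcal/mol. At the saddle point, for C7-C2 the card's middle eight tenths run from 1.99 Å to 2.15 Å, the card's estimate is 2.06 Å, the calculated length 2.07 Å; for C4-O8 the card's middle eight tenths run from 1.87 Å to 2.05 Å, the card's estimate is 1.98 Å, the calculated length 1.69 Å. As judged by how far its bonds have changed, the saddle point is central.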